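The bonds to be made and broken lie among the labelled atoms of `C[C@H:2]1[CH:4]=[C:5](c2ccncc2)[CH2:3][S:7]1(=O)=O>>C/[CH:2]=[CH:4]/[C:5](c1ccncc1)=[CH2:3].O=[S:7]=O`. As drawn, from left to right, this step is a cheletropic loss of sulfur dioxide from a 3-sulfolene to a diene.

The reactant `C[C@H:2]1[CH:4]=[C:5](c2ccncc2)[CH2:3][S:7]1(=O)=O` holds a five-membered ring of four carbon atoms and one sulfur atom: going round, S7, C2, C4, C5 and C3, with C3 bonded back to S7. S7 carries two oxygen atoms, each doubly bonded, and its two remaining bonds are the ring bonds to C2 and C3. C2 is a stereocentre as drawn and bears a methyl group and one hydrogen. C3 is a methylene carbon. C4 bears one hydrogen and is doubly bonded to C5. C5 bears a pyridine ring, attached through the ring carbon opposite the pyridine nitrogen. The methyl group and the pyridine ring keep their bonds on both sides of the arrow.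

C2-S7 breaks and C3-S7 breaks in the same step, and no bond forms between two atoms that were unbonded. C2-C4 rises to a double bond, C5-C3 rises to a double bond, and C4-C5 drops to a single bond. The five-membered ring is gone. What is new in the open-chain diene `[CH2:3]=[C:5](/[CH:4]=[CH:2]/C)c1ccncc1` is a pair of double bonds joined through C4-C5: C2 now bears its methyl group and hydrogen on a double bond drawn trans, and C3 is a terminal methylene. S7 and its two oxygen atoms make up the second product, `O=S=O`.

B3LYP-D3(BJ)/def2-SVP, gas phase, for energies, geometries and harmonic frequencies alike; in this class one molecule passes through the saddle point, and both barriers count from the reactant at its lowest located minimum. Vibrations keep half a quantum each even at absolute zero: the zero-point energy; its change on the way to the saddle point goes into the barrier. This reaction's barrier: 19.9 kcal/mol in electronic energy, 17.7 kcal/mol with zero-point energy; the correction is -2.2 kcal/mol. 488 reactions of the class are counted: their median correction is -2.0 kcal/mol, and four of five run from -2.2 kcal/mol to -1.7 kcal/mol. For a further reaction of the class: its electronic barrier less 2.0 kcal/mol, margin 0.3 kcal/mol: enough in at least four of five counted reactions. For this reaction the median correction gives 17.9 kcal/mol, the computed barrier 17.7 kcal/mol: a gap of 0.2 kcal/mol, inside the margin. B3LYP-D3(BJ)/def2-SVP puts this step's electronic barrier too low: on the same geometries ωB97M-V/def2-TZVP gives 32.5 kcal/mol.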